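Let us begin with the drawing on the board, `FC(F)(F)c1ccc([N:2]=[N+:8]=[N-:5])cc1.c1cc([C:3]#[CH:7])co1>>FC(F)(F)c1ccc(-[n:2]2[n:8][n:5][c:3](-c3ccoc3)[cH:7]2)cc1`. N2 carries an aryl ring, and that ring has a trifluoromethyl group at the para position. N8 sits in the middle of the nitrogen chain and N5 stands at its free end. On the other molecule, C7 is the terminal carbon and carries the hydrogen, while C3 carries the furan ring through one of its ring carbons. Partner A is `[N-:5]=[N+:8]=[N:2]c1ccc(C(F)(F)F)cc1`, which bears N2, N5 and N8, and partner B is `[CH:7]#[C:3]c1ccoc1`, which bears C3 and C7. As drawn, from left to right, this step is a 1,3-dipolar cycloaddition of an azide to an alkyne.

Now we ask what has to happen. Two bonds form, N2-C7 and N5-C3. The product carries a five-membered ring of three nitrogens and two carbons, with the aryl group on one nitrogen and the furan on one carbon.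

What should we look for before any numbers go up? The forecaster expected the barrier to be set by the bending of both partners and by the motion that two separate molecules give up. It expected two contacts of unequal length. The forecaster reasoned that C7 would carry the largest occupied-orbital amplitude of the alkyne, and mistook N2 for the electrophilic end, which in an azide is the terminal nitrogen, here N5. On the forecaster's reasoning, N2-C7 should be the shorter bond and the further along of the two. Conjugation with the furan ring on C3 should keep N5-C3 the longer contact.

Let us go to the saddle point and look. The optimised structure has 2.20 Å for N2-C7 and 2.18 Å for N5-C3 at the transition state. The forecast of 2.15 Å for N2-C7 is 0.05 Å shorter than the calculated value and counts as a hit. For the contact at the furan end, the forecast of 2.30 Å for N5-C3 is 0.12 Å longer than the calculated value and counts as a hit.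

We want a scale for these contacts, and here charges are IAO charges and bond orders are Wiberg bond orders in the IAO basis, at B3LYP-D3(BJ)/def2-SVP. On that scale, how far has each bond come? N2-C7 stands at 22% of its change in bond order at the transition state, and N5-C3 stands at 23% of its change in bond order. The bond order of N2-C7 at the transition state, 0.27, and that of N5-C3, 0.29, are about the same. On the balance between the two new bonds, the blind forecast that N2-C7 would be further along than N5-C3 at the transition state does not hold: at the transition state, N5-C3 and N2-C7 are about equally far along. The transition state is early, and the two forming bonds have made 22% of their change in bond order on average at the transition state. The path has a single stage.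

Which partner gives electrons as the two approach? Partner B has given up 0.04 e of charge at the transition state, and partner A has taken up 0.04 e of charge at the transition state.

Only now do we turn to energies. Unless something else is named, barriers are counted from the separated molecules and given in free energy (harmonic, 1 M), in the gas phase, at ωB97M-V/def2-TZVP//B3LYP-D3(BJ)/def2-SVP. Among the frontier orbitals, the gap from the HOMO of partner B to the LUMO of partner A at B3LYP-D3(BJ)/def2-SVP, 4.7 eV, is smaller than the gap from the HOMO of partner A to the LUMO of partner B at B3LYP-D3(BJ)/def2-SVP, 6.3 eV. What does it cost to bend each partner into shape, and what does their interaction contribute? The 18.5 kcal/mol of electronic energy to distort partner A, the 8.6 kcal/mol of electronic energy to distort partner B and the electronic interaction energy of -13.1 kcal/mol between them add up to the barrier of 14.0 kcal/mol in electronic energy above the separated molecules at B3LYP-D3(BJ)/def2-SVP in the gas phase.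

For the step as a whole, the calculation gives a 30.4 kcal/mol barrier above the separated molecules, in free energy (harmonic, 1 M) at ωB97M-V/def2-TZVP//B3LYP-D3(BJ)/def2-SVP in the gas phase. The blind forecast of 30.0 kcal/mol for the barrier in free energy (harmonic, 1 M) above the separated molecules at ωB97M-V/def2-TZVP//B3LYP-D3(BJ)/def2-SVP in the gas phase lies 0.4 kcal/mol under the calculated value and counts as a hit. The step closes with a reaction energy of -55.5 kcal/mol between the separate, relaxed molecules of the two sides, in free energy (harmonic, 1 M) at ωB97M-V/def2-TZVP//B3LYP-D3(BJ)/def2-SVP in the gas phase.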